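Which bonds change in the step `C[B:3](C)[CH2:7]/[CH:8]=[CH:5]\c1ccc(Br)cc1>>C[B:3](C)[C@@H:5](c1ccc(Br)cc1)[CH:8]=[CH2:7]`, and how high is its barrier?

B3-C5 forms and B3-C7 breaks in the same step. To see what else has to change, read the reactant outward from boron. B3 carries two methyl groups and a third carbon, the methylene C7. C7 is joined to C8, and C8 is joined by a double bond to C5, which bears the para-bromophenyl ring. As drawn, C7 and the ring stand cis across that double bond.

Now read the product the same way. B3 still carries its two methyl groups, but its third carbon is now C5, which also holds the ring and one hydrogen. C8 links C5 to C7, and C7 is the terminal methylene of a vinyl group. So boron has passed from one end of the three-carbon chain to the other. C7-C8 rises to a double bond and C8-C5 drops to a single bond in the same step.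

Atom by atom, C7 starts as a saturated carbon bonded to boron and ends as a doubly bonded carbon with two hydrogens. C5 starts as a doubly bonded carbon and ends as a saturated carbon bonded to boron. C8 keeps its one hydrogen and stands between them in both structures. Boron has three carbon neighbours on each side of the arrow, and neither structure bears a formal charge. Every hydrogen stays on its carbon, and the methyl groups, the bromine and the six-membered ring keep all their bonds. In the product C5 bears four different groups: the dimethylboryl group, the ring, the vinyl group and a hydrogen. It is a stereocentre, drawn as a single configuration.

Each number in a solvent rests on single points at the gas-phase geometries, in electronic energy at B3LYP-D3(BJ)/def2-SVP, and is set against the gas phase; the barrier is counted from the minimum at the reactant end of the path; up to 0.5 kcal/mol counts as about the same. The saddle point links the two structures drawn, with B3 bonded to C7 at one end of the path and to C5 at the other. In the calculation this shift of boron carries a barrier of 16.1 kcal/mol in the gas phase. Acetonitrile lowers the barrier by 0.7 kcal/mol in the conductor-like model and lowers it by 0.8 kcal/mol in SMD. Toluene lowers the barrier by 0.3 kcal/mol in the conductor-like model and lowers it by 0.3 kcal/mol in SMD: both count as about the same as in the gas phase. Acetonitrile and toluene leave the barrier about where the other does, 0.4 kcal/mol apart, both in the conductor-like model. The charges are IAO charges. The labelled atoms are the boron B3 and the chain carbons C7, C8 and C5, at which B3-C5 forms, B3-C7 breaks, C7-C8 rises to a double bond and C8-C5 drops to a single bond. Signs aside, the labelled atoms bear 0.25 e less charge at the transition state than at the reactant end of the path. In every 100 steps computed alike whose labelled atoms bear over 0.10 e less charge, signs aside, at the transition state, acetonitrile in the conductor-like model lowers the barrier in 31, raises it in 34 and leaves it about the same in 35: this step belongs to the 31 with the lower barrier; in SMD acetonitrile lowers this step's barrier.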